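How much does the barrier of this step depend on the level of theory?

Let us start with the reaction as drawn, `C/[C:2](N)=[C:1](/N)[CH2:9][CH:4]=O>>C[C:2]1(N)[C:1](N)([CH:4]=O)[CH2:9]1`. C1 and C2 are joined by the double bond, and each of them carries an amino group. C2 also bears a methyl group. C1 bears the methylene carbon C9, and C9 holds the formyl carbon C4, with its oxygen. Now compare the two sides. C9-C2 forms and C1-C4 forms, while C9-C4 breaks and C1-C2 drops to a single bond. The formyl group has moved from C9 to C1, and C1, C2 and C9 now make up a three-membered ring. At the saddle point, the reacting atoms form a ring of four atoms.

The saddle point and the minima on both sides were optimised at B3LYP-D3(BJ)/def2-SVP, in the gas phase. Every other level is a single point on those geometries. That leaves three plain questions. How high is the barrier at the geometry's own level? What do the other two levels give? And how large is each shift?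

For the energies, the level is B3LYP-D3(BJ)/def2-SVP in the gas phase and the energies are given in electronic energy, unless something else is named; a barrier is counted from the minimum at the reactant end of the path. The step has a 62.5 kcal/mol barrier in electronic energy above the minimum at the reactant end of the path at B3LYP-D3(BJ)/def2-SVP in the gas phase. Strike the dispersion term from the name of the level, and the calculation gives a 62.8 kcal/mol barrier in electronic energy above the minimum at the reactant end of the path at B3LYP/def2-SVP//B3LYP-D3(BJ)/def2-SVP in the gas phase. Change the name in both its parts, and there stands a 59.7 kcal/mol barrier in electronic energy above the minimum at the reactant end of the path at ωB97M-V/def2-TZVP//B3LYP-D3(BJ)/def2-SVP in the gas phase.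

Now take the two ends of the path, in the same order of levels. The step has a reaction energy in electronic energy between the minima at the two ends of the path at B3LYP-D3(BJ)/def2-SVP in the gas phase that comes to 10.1 kcal/mol. Next comes a reaction energy in electronic energy between the minima at the two ends of the path at B3LYP/def2-SVP//B3LYP-D3(BJ)/def2-SVP in the gas phase that comes to 10.6 kcal/mol. The third entry is a reaction energy in electronic energy between the minima at the two ends of the path at ωB97M-V/def2-TZVP//B3LYP-D3(BJ)/def2-SVP in the gas phase that comes to 8.4 kcal/mol.

That brings us to the shifts in the barrier, measured against the geometry's own level. At B3LYP-D3(BJ)/def2-SVP, in electronic energy, the D3(BJ) dispersion term moves the barrier, counted from the minimum at the reactant end of the path, by 0.3 kcal/mol, which counts as about the same. Then, in electronic energy in the gas phase, the change from B3LYP-D3(BJ)/def2-SVP to ωB97M-V/def2-TZVP//B3LYP-D3(BJ)/def2-SVP lowers the barrier, counted from the minimum at the reactant end of the path, by 2.7 kcal/mol.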